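Which bonds have to be made and broken in `Fc1ccc(/[CH:4]=[CH:7]\[O:8][CH2:3][CH:6]=[CH2:5])cc1>>Fc1ccc([C@@H:4]([CH2:5][CH:6]=[CH2:3])[CH:7]=[O:8])cc1`? One bond forms, C4-C5, and one breaks, O8-C3. Where do these atoms sit in the starting structure? Walk along the chain with me. C4 carries the para-fluorophenyl group and stands in a double bond to C7. C7 is bonded to O8, O8 to C3, and C3 is a methylene bonded to C6. C6 stands in a double bond to C5, a methylene end. You now have a chain of six atoms, C4, C7, O8, C3, C6 and C5, with a double bond at each end and O8-C3 in the middle.

What does that tell you? The two atoms that must bond, C4 and C5, are the two ends of the chain, and the bond that breaks lies midway between them. Now do the bookkeeping on the remaining bonds. C4-C7 drops to a single bond, and so does C6-C5. C7-O8 rises to a double bond, and so does C3-C6. So the chain keeps two double bonds, at new positions, and all of these changes belong to the same step.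

What do you get on the right of the arrow? C7 is now an aldehyde carbon. C4 carries four different groups: a hydrogen, the para-fluorophenyl group, C7 and C5. Now watch the two methylenes. C3, once bonded to oxygen, is the new methylene end, and C5, once the methylene end, is bonded to C4. And the para-fluorophenyl group? It stands on C4 on both sides of the arrow, and its bonds stay as drawn. At the saddle point the reacting atoms form a ring of six atoms, a chair.

What does it cost to reach that saddle point?

No structure was relaxed in a solvent: each number there rests on single points at the gas-phase geometries and is set against the gas phase; energies are electronic, at B3LYP-D3(BJ)/def2-SVP, the barrier counted from the minimum at the reactant end of the path; 0.5 kcal/mol or less counts as about the same. The calculation finds a barrier of 25.1 kcal/mol in the gas phase for this step. With the conductor-like model, acetonitrile lowers the barrier by 0.4 kcal/mol; toluene lowers it by 0.2 kcal/mol: both count as about the same as in the gas phase. With SMD, acetonitrile raises the barrier by 0.1 kcal/mol; toluene raises it by 0.1 kcal/mol: both count as about the same as in the gas phase. The conductor-like model and SMD lie within 0.5 kcal/mol of each other in the barrier, for each solvent. Charges are IAO charges. The labelled atoms are the chain atoms C3, C4, C5, C6, C7 and O8 as drawn, and the bonds that change at them are C4-C5, O8-C3, C7-O8, C3-C6, C4-C7 and C6-C5. Signs aside, the labelled atoms bear 0.20 e more charge at the transition state than at the reactant end of the path. Take 100 steps computed alike whose labelled atoms bear over 0.10 e more charge, signs aside, at the transition state: acetonitrile in the conductor-like model lowers the barrier in 64 of them, leaves it about the same in 20 and raises it in 16; this step is among the 20 with about the same barrier; in SMD acetonitrile leaves this step's barrier about the same.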